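`C[C:1]#[CH:8].C[CH2:9][CH:7]=O`

How high is the barrier when the C9-C7 bond of an aldehyde adds across the triple bond of an alkyne, and what does the transition state look like?

The forecaster pictured one concerted exchange on seeing the structures. Let me show you what that picture rests on, because you can read it off the drawing yourself. C7 is the formyl carbon, with its oxygen and its hydrogen, and C9 is the methylene carbon that carries a methyl group. On the other molecule, C1 is the internal alkyne carbon with the methyl group, and C8 is the terminal carbon with one hydrogen. Two bonds form, C9-C8 and C7-C1, and one breaks, C9-C7, while the triple bond C1-C8 becomes a double bond. In the product C1 carries its methyl group and the formyl group, and C8 carries the ethyl group and its hydrogen. No hydrogen moves.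

The forecaster reasoned that a ring of four reacting atoms would be a forbidden geometry for a purely suprafacial path. It expected some relief from the formyl group on C7. The forecaster reasoned that a migrating acyl group should shift more easily than an alkyl group. The forecaster judged that a real sigma bond would have to be largely broken before the new ones were made, and that this cost should carry the barrier. The forecaster expected the energy released to push the transition state toward the reactant side. It reasoned that the stretching demanded by the four-atom array would pull it back, and it concluded that the transition state would be central. It expected the forming C7-C1 and the breaking C9-C7 to reach similar lengths, with C9-C7 the shorter of the two.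

Now let us go through the calculation one thing at a time. Two names help from here on: partner A is `C[CH2:9][CH:7]=O`, which bears C7 and C9, and partner B is `[CH:8]#[C:1]C`, which bears C1 and C8. Take the energy next, and fix its terms: unless something else is named, an energy here is an electronic energy at ωB97M-V/def2-TZVP on geometries from B3LYP-D3(BJ)/def2-SVP in the gas phase, and a barrier is counted from the complex of the two partners.

What does the climb cost? A useful way in is to ask what each partner pays to reach its transition-state shape: the electronic distortion energy of partner A at B3LYP-D3(BJ)/def2-SVP in the gas phase, 57.2 kcal/mol, is larger than that of partner B, 15.6 kcal/mol. Against those costs stands an electronic interaction energy of -6.8 kcal/mol between the two distorted partners at the transition state at B3LYP-D3(BJ)/def2-SVP in the gas phase. The 57.2 kcal/mol of electronic energy to distort partner A, the 15.6 kcal/mol of electronic energy to distort partner B and the electronic interaction energy of -6.8 kcal/mol between them add up to the barrier of 66.0 kcal/mol in electronic energy above the separated molecules at B3LYP-D3(BJ)/def2-SVP in the gas phase. Starting from the complex itself, the calculation arrives at a 71.8 kcal/mol barrier in electronic energy above the complex of the two partners at ωB97M-V/def2-TZVP//B3LYP-D3(BJ)/def2-SVP in the gas phase. The blind forecast of 66.0 kcal/mol for the barrier in electronic energy above the complex of the two partners at ωB97M-V/def2-TZVP//B3LYP-D3(BJ)/def2-SVP in the gas phase was 5.8 kcal/mol too low. The other end of the path is the product, with a reaction energy in electronic energy between the minima at the two ends of the path at ωB97M-V/def2-TZVP//B3LYP-D3(BJ)/def2-SVP in the gas phase that comes to -34.4 kcal/mol.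

Where do the atoms stand at the top of the climb? For the new bond there is a C7-C1 distance of 1.48 Å at the product end of the path. The optimised structure has a C7-C1 distance of 1.61 Å at the transition state. The forecast of 2.15 Å for C7-C1 was 0.54 Å too long. The breaking bond starts with a C9-C7 distance of 1.51 Å at the reactant end of the path and reaches a C9-C7 distance of 1.90 Å at the transition state. The forecast of 2.05 Å for C9-C7 was 0.15 Å too long, which counts as a hit. But the guess that C9-C7 would be shorter than C7-C1 at the transition state does not hold. The other new bond is C9-C8, with a C9-C8 distance of 2.22 Å and a C9-C8 distance of 1.50 Å at the product end of the path.

Turning to the frontier orbitals, the gap from the HOMO of partner A to the LUMO of partner B at B3LYP-D3(BJ)/def2-SVP, 8.3 eV, is larger than the gap from the HOMO of partner B to the LUMO of partner A at B3LYP-D3(BJ)/def2-SVP, 6.5 eV. A word on terms before we look at electrons and bonds: by bond order is meant the Wiberg bond order in the IAO basis, by charge the IAO charge, at B3LYP-D3(BJ)/def2-SVP. How much charge has moved between the partners? In the calculation, partner B has given up 0.21 e of charge at the transition state, and partner A has taken up 0.21 e of charge at the transition state. On the single atoms, C8 has a charge of -0.26 e on C8 at the reactant end of the path and a charge of -0.08 e on C8 at the transition state. For C7 the pair is a charge of 0.28 e on C7 at the reactant end of the path and a charge of 0.23 e on C7 at the transition state.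

How far has each bond come? The computed structure carries a bond order of 0.71 for C7-C1, a bond order of 0.56 for C9-C7 and a bond order of 0.27 for C9-C8. The triple bond of partner B, C1-C8, carries a bond order of 2.08 for C1-C8. C7-C1 stands at 68% of its change in bond order, C9-C7 stands at 44% of its change in bond order and C9-C8 stands at 26% of its change in bond order. The guess that C9-C7 would be largely broken before the new bonds were made does not hold for C7-C1, which has come further than the breaking bond. Along the path C9-C8 lags behind C7-C1. On average the three forming and breaking bonds stand at 46% of their change in bond order at the transition state. The blind forecast that the transition state would be central holds: this is a central transition state.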